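`COC/[CH:7]=[CH:6]/[CH:9]=[CH2:1].FC(F)[CH:8]=[O:4]>>COC[C@H:7]1[CH:6]=[CH:9][CH2:1][C@@H:8](C(F)F)[O:4]1`

`c1coc(/[CH:7]=[CH:6]/[CH:9]=[CH2:1])c1.FC(F)[CH:8]=[O:4]>>FC(F)[C@@H:8]1[CH2:1][CH:9]=[CH:6][C@H:7](c2ccco2)[O:4]1`

The two reactions shown share their class: either one, taken from left to right as drawn, is a hetero-Diels-Alder reaction of a diene with a heterodienophile.

Common to the methoxymethyl member and the 2-furyl member is the aldehyde on the left-hand side, with C8 doubly bonded to O4 and carrying a difluoromethyl group. Also common is the four-carbon diene chain C7, C6, C9, C1, in which C6-C7 and C1-C9 are the double bonds and C1 is a methylene end. On the right-hand side of each reaction stands one molecule, containing a six-membered ring of O4, C7, C6, C9, C1 and C8. Two bonds are new there: C1-C8 forms and C7-O4 forms. C8-O4 drops to a single bond, as do C6-C7 and C1-C9, while C9-C6 rises to a double bond. The one group that is changed is the substituent on C7. In the methoxymethyl member it is a methoxymethyl group, joined through its methylene carbon. In the 2-furyl member it is a 2-furyl group, a five-membered ring with one oxygen, joined through the ring carbon next to that oxygen. On the left-hand side the group sits on C7, a diene end. On the right-hand side it sits on C7 as well, a ring carbon bonded to O4, and so in each reaction it stands directly on an atom whose bonds change.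

Lower means further towards the negative; at 1.0 kcal/mol or less apart, two reaction energies are too close to call; gas phase and electronic energy are common to the four reaction energies; one definition serves both members: right-hand side less left-hand side, taken between the separate, relaxed molecules of the two sides; reactants and products keep the structures optimised at B3LYP-D3(BJ)/def2-SVP, at whichever level their energy is computed.

The reaction energies at B3LYP/def2-SVP are -27.1 kcal/mol (the methoxymethyl member) and -19.3 kcal/mol (the 2-furyl member); the methoxymethyl member's reaction energy is the lower of the two, by 7.8 kcal/mol.

At B3LYP-D3(BJ)/def2-SVP, -35.5 kcal/mol is computed as the reaction energy of the methoxymethyl member, -25.7 kcal/mol as that of the 2-furyl member: a difference of 9.8 kcal/mol, and the methoxymethyl member lies lower.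

The 2-furyl member's reaction energy less the methoxymethyl member's equals the energy of an exchange on paper, in which the 2-furyl member's reaction runs forwards and the methoxymethyl member's backwards.

On going from B3LYP/def2-SVP to B3LYP-D3(BJ)/def2-SVP the reaction energy of the methoxymethyl member shifts by -8.4 kcal/mol, the one of the 2-furyl member by -6.4 kcal/mol; with its sign, the difference is +7.8 kcal/mol before and +9.8 kcal/mol after the change, 2.0 kcal/mol apart.

For 1,499 counted pairs from 1,358 reactions of the class, the median shift of a reaction energy is 6.8 kcal/mol in size, the median change of a difference 0.4 kcal/mol; eight in ten differences change by 1.3 kcal/mol or less; a lower member can be named at B3LYP/def2-SVP in 1,148 pairs: at B3LYP-D3(BJ)/def2-SVP the same member is lower in 1,013, the other in 6, and the call is too close in 129; this pair is one of the pairs counted for the class.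

On a further pair from this class, take the difference at B3LYP-D3(BJ)/def2-SVP to be its value at B3LYP/def2-SVP: within 1.3 kcal/mol of that value eight times out of ten; the lower member stays the lower in 1,013 of 1,148 pairs that can be ranked; a difference changes by 0.4 kcal/mol in the median, a reaction energy on its own shifts by 6.8 kcal/mol: at least twice as much; what is measured is the change of level, not the error of either level.

Carried over unchanged, this pair's difference would be off by 2.0 kcal/mol, outside the 1.3 kcal/mol allowed; the methoxymethyl member stays the lower member, at B3LYP/def2-SVP and at B3LYP-D3(BJ)/def2-SVP.

How often such an estimate holds was counted on some computed cases of the class; for further cases it may hold less often.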